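What happens to the bonds in this step, and what should I allow for on the barrier of the next step of its kind?

Here is the reaction as drawn: `FC(F)(F)[CH:10]=[CH2:7].C[C:9](=[O:8])[O:3][OH:4]>>FC(F)(F)[C@@H:10]1[CH2:7][O:4]1.C[C:9]([OH:8])=[O:3]`.

As drawn, from left to right, this step is an epoxidation of an alkene by a peracid (the Prilezhaev reaction).

Begin with the groups at the reacting atoms. In the alkene, `[CH2:7]=[CH:10]C(F)(F)F`, the double bond joins C10 and C7. C10 carries one hydrogen and the trifluoromethyl group, three fluorines on one carbon. C7 is a methylene end with two hydrogens. The two ends of the double bond are different as drawn.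

The peracid, `C[C:9](=[O:8])[O:3][OH:4]`, is peracetic acid. C9 is its carbonyl carbon, and it bears a methyl group, a double bond to O8 and a single bond to O3. O3 is joined to O4 by the peroxide bond, and O4 carries the hydrogen H4.

Now the changes, atom by atom. O4 is the oxygen that passes to the alkene: C7-O4 forms, and C10-O4 forms. C7-C10 drops to a single bond. O4-O3 breaks, and O4-H4 breaks too. H4 goes to the carbonyl oxygen of the peracid, where H4-O8 forms. C9-O8 drops to a single bond, and O3-C9 rises to a double bond. No bond to fluorine changes, and neither does any bond of the methyl group.

One product, `FC(F)(F)[C@@H:10]1[CH2:7][O:4]1`, has a new three-membered ring of C7, C10 and O4, and C10, with four different substituents, is now a stereocentre. The other, `C[C:9](=[O:3])[OH:8]`, is acetic acid, with O3 as its carbonyl oxygen and the former H4 on O8.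

Geometries from B3LYP-D3(BJ)/def2-SVP; on them electronic energies in the gas phase, barriers from the separated molecules.

The barrier of this step: 18.2 kcal/mol at B3LYP-D3(BJ)/def2-SVP; 20.1 kcal/mol at B3LYP-D3(BJ)/def2-TZVP; the move, +1.9 kcal/mol.

The class's own record, 176 steps computed alike: a median move of +1.9 kcal/mol, eight of ten from +0.8 kcal/mol to +3.0 kcal/mol: this step lies inside that span.

Add the class's median to a barrier at B3LYP-D3(BJ)/def2-SVP: in eight of ten or more of these steps the sum lay within 1.1 kcal/mol of the barrier at B3LYP-D3(BJ)/def2-TZVP; on a next step of the class allow for as much.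

On this step itself 18.2 kcal/mol with the median added gives 20.1 kcal/mol, 0.0 kcal/mol from the 20.1 kcal/mol at B3LYP-D3(BJ)/def2-TZVP: within that allowance; without the median added the miss is 1.9 kcal/mol; this step is itself among the 176 steps counted.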